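The forecaster could see the two structures and the bonds that change, and it was told the level, the medium and what was asked; it could see no number of the calculation. The reaction as drawn is `C[c:3]1[n:1][n:7][cH:2][n:10][n:11]1.COB(OC)/[CH:8]=[CH:4]/C>>COB(OC)[C@@H:8]1[C@H:2]2[N:7]=[N:1][C@:3](C)([N:11]=[N:10]2)[C@H:4]1C`. As drawn, from left to right, this step is a Diels-Alder reaction of an azine with an alkene. Partner A is `C[c:3]1[n:1][n:7][cH:2][n:10][n:11]1`, which bears N1, C2, C3, N7, N10 and N11, and partner B is `C/[CH:4]=[CH:8]/B(OC)OC`, which bears C4 and C8.

Partner A is a six-membered ring of four nitrogen atoms and two carbon atoms. The ring carbon C3 carries a methyl group and C2 carries a hydrogen. In partner B, C8 bears the dimethoxyboryl group and C4 a methyl group. Two bonds form, C3-C4 and C2-C8, and the product is a bridged bicycle in which N1-N7 and N11-N10 are drawn as double bonds and C4-C8 as a single bond.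

The forecaster reasoned that C2 would be the open carbon and the better acceptor site. It reasoned that the empty orbital on boron would polarize the alkene and make C8 the best match for the ring terminus. The forecaster judged the pairing of C3 with C4 to be hindered and electronically weaker, with a methyl group on each carbon. It expected C2-C8 to be clearly shorter than C3-C4 at the transition state. The forecaster reasoned that the barrier above the pair complex would depend on the propenyl substitution, on the donor strength of the boron group and on the methyl group at C3. The forecaster pictured both forming bonds as still long and the ring as only partly disrupted; it concluded that the transition state should be central.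

The optimised saddle point has C2-C8 at 2.09 Å at the transition state. The forecast of 2.15 Å for C2-C8 came out 0.06 Å too long, which counts as a hit. Across the other forming bond the structure shows C3-C4 at 2.18 Å, and the forecast of 2.40 Å for C3-C4 came out 0.22 Å too long. The path runs in one stage. Further along it come C2-C8 at 1.56 Å at the product end of the path and C3-C4 at 1.57 Å.

The question now turns to the cost of the step. Energies are given in free energy (low modes after Grimme, 1 atm) at ωB97M-V/def2-TZVP//B3LYP-D3(BJ)/def2-SVP in the gas phase, unless something else is named, and a barrier is counted from the complex of the two partners. What do the partners pay to reach their shapes at the saddle point? The electronic distortion energy of partner B at B3LYP-D3(BJ)/def2-SVP in the gas phase, 11.9 kcal/mol, is smaller than that of partner A, 22.8 kcal/mol. Against that cost stands an electronic interaction energy of -26.2 kcal/mol between the two distorted partners at the transition state at B3LYP-D3(BJ)/def2-SVP in the gas phase. For the climb itself, the calculation has a barrier of 8.4 kcal/mol in electronic energy above the separated molecules at B3LYP-D3(BJ)/def2-SVP in the gas phase. Next comes a barrier of 23.8 kcal/mol in free energy (low modes after Grimme, 1 atm) above the complex of the two partners at ωB97M-V/def2-TZVP//B3LYP-D3(BJ)/def2-SVP in the gas phase. The blind forecast of 23.0 kcal/mol for the barrier in free energy (low modes after Grimme, 1 atm) above the complex of the two partners at ωB97M-V/def2-TZVP//B3LYP-D3(BJ)/def2-SVP in the gas phase came out 0.8 kcal/mol too low, which counts as a hit. The step as a whole ends with a reaction energy of -8.8 kcal/mol in free energy (low modes after Grimme, 1 atm) between the minima at the two ends of the path at ωB97M-V/def2-TZVP//B3LYP-D3(BJ)/def2-SVP in the gas phase.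

There remains the place of the saddle point on the path. The charges are IAO charges and the bond orders are of Wiberg's kind, in the IAO basis, at B3LYP-D3(BJ)/def2-SVP. The bond order of C3-C4 at the transition state, 0.36, and that of C2-C8, 0.40, are about the same. Within the ring of partner A, the nitrogen-nitrogen bonds stand as N1-N7 with a bond order of 1.61 at the transition state and N11-N10 with a bond order of 1.62. On the side of N1 and N7 the ring has C3-N1 with a bond order of 1.21 and N7-C2 with a bond order of 1.22. On the side of N10 and N11 it has C3-N11 with a bond order of 1.21 and N10-C2 with a bond order of 1.20. The alkene bond of partner B appears as C4-C8 with a bond order of 1.42. C3-C4 stands at 40% of its change in bond order, and C2-C8 stands at 43% of its change in bond order. The two forming bonds have made 41% of their change in bond order on average, and at the transition state, C2-C8 and C3-C4 are about equally far along. On where the saddle point lies, the blind forecast that the transition state would be central holds: the saddle point is central.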